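Question: for the step `FC(F)(F)[C:9]#[N+:8][O-:6].C[C:1](C)=[CH:5]c1ccoc1>>C[C:1]1(C)[C:9](C(F)(F)F)=[N:8][O:6][C@H:5]1c1ccoc1`, how high is the barrier and what does the transition state look like?

The forecaster reasoned that the trifluoromethyl group on C9 would make that carbon the electrophilic end of its molecule.

As drawn, from left to right, this step is a 1,3-dipolar cycloaddition of a nitrile oxide to an alkene.

Partner A is `[O-:6][N+:8]#[C:9]C(F)(F)F`, which bears O6, N8 and C9, and partner B is `C[C:1](C)=[CH:5]c1ccoc1`, which bears C1 and C5.

In the drawing, C9 carries the trifluoromethyl group and is triply bonded to N8, and N8 carries O6. N8 bears a formal positive charge and O6 a formal negative one. C1 carries two methyl groups and is doubly bonded to C5, and C5 carries the furyl ring. Two bonds form, C9-C1 and O6-C5, and a five-membered ring closes through C1, C5, O6, N8 and C9. C1-C5 drops to a single bond, and C9-N8 drops to a double bond. No bond breaks outright.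

The forecaster argued that the two methyl groups on C1 and the furyl ring on C5 would make the alkene electron-rich. It reasoned that bonding C9 to C1 would leave positive character at C5, where the furyl ring could spread it. The forecaster expected C9-C1 to be somewhat shorter than O6-C5 at the saddle point. It thought that the two methyl groups on C1 would keep C9 from closing in too far. Both forming bonds were expected to stay in a loose range. The forecaster reasoned that a dipole of this kind should add readily to such an alkene. It expected a weakly bound complex, and it thought that leaving this complex would cost little. The methyl groups on C1 should add a penalty to the barrier. The forecaster expected an early transition state because the step should have a large driving force.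

The geometry comes first: how long are the two forming bonds at the saddle point? The optimised structure has C9-C1 measuring 2.20 Å at the transition state. The forecast of 2.25 Å for C9-C1 turned out 0.05 Å too long, which counts as a hit. On the oxygen side the structure shows O6-C5 measuring 2.53 Å. The forecast of 2.40 Å for O6-C5 turned out 0.13 Å too short, which counts as a hit. For comparison, the finished ring has C9-C1 measuring 1.52 Å at the product end of the path and O6-C5 measuring 1.46 Å.

How far have the bonds come at that point? For this question, by bond order is meant the Wiberg bond order in the IAO basis, by charge the IAO charge, at B3LYP-D3(BJ)/def2-SVP. C9-C1 has covered 31% of the way to its product bond order at the transition state, and O6-C5 has covered 18% of the way to its product bond order. The two forming bonds have made 25% of their change in bond order on average. The blind forecast that the transition state would be early holds: this is an early transition state.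

The same structure has a synchronicity of 0.73 at the transition state, and along the path the bonds change in one stage. Among the bonds already present in the partners, the calculation finds a C9-N8 bond order of 2.04 at the transition state, a C1-C5 bond order of 1.51 and an O6-N8 bond order of 1.46.

How much charge has moved between the two molecules by then? Partner A has taken up 0.14 e of charge at the transition state, and partner B has given up 0.14 e of charge at the transition state.

The energies remain. For these, unless the sentence names something else, read every energy as electronic energy with zero-point energy at ωB97M-V/def2-TZVP on geometries from B3LYP-D3(BJ)/def2-SVP in the gas phase and every barrier as measured from the complex of the two partners.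

What does it cost to bring each molecule into shape? The dipole side needs 18.9 kcal/mol of electronic energy to distort partner A into its transition-state shape at B3LYP-D3(BJ)/def2-SVP in the gas phase. The alkene side needs 6.3 kcal/mol of electronic energy to distort partner B into its transition-state shape at B3LYP-D3(BJ)/def2-SVP in the gas phase. Against these costs stands an electronic interaction energy of -18.5 kcal/mol between the two distorted partners at the transition state at B3LYP-D3(BJ)/def2-SVP in the gas phase.

The energy balance of the step is a -45.3 kcal/mol reaction energy at ωB97M-V/def2-TZVP//B3LYP-D3(BJ)/def2-SVP in the gas phase, in electronic energy with zero-point energy, between the minima at the two ends of the path.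

How high, then, is the climb? With the smaller basis and a different starting point, the figure is a barrier of 6.8 kcal/mol at B3LYP-D3(BJ)/def2-SVP in the gas phase, in electronic energy, above the separated molecules. The barrier asked for in the question comes out as a barrier of 19.6 kcal/mol at ωB97M-V/def2-TZVP//B3LYP-D3(BJ)/def2-SVP in the gas phase, in electronic energy with zero-point energy, above the complex of the two partners. The blind forecast of 10.5 kcal/mol for the barrier in electronic energy with zero-point energy above the complex of the two partners at ωB97M-V/def2-TZVP//B3LYP-D3(BJ)/def2-SVP in the gas phase turned out 9.1 kcal/mol too low.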